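How high is the barrier for `[CH2:5]=[S+:4][O-:1].C=CC(=O)[CH:2]=[CH2:8]>>C=CC(=O)[C@H:2]1[O:1][S:4][CH2:5][CH2:8]1`, and what does that number come to at other levels of theory?

Two bonds have to be made: C5-C8 and O1-C2. Now read the left side of the arrow. C5 is the methylene carbon of the sulfine, double-bonded to S4, and S4 carries O1. In the other molecule, C2 and C8 are the two carbons of one of the vinyl groups on the carbonyl carbon: C2 is bonded to the carbonyl carbon, and C8 is the terminal methylene. C5-S4 drops to a single bond. C8-C2 drops to a single bond. Every atom of both molecules ends up in the product, and the second vinyl group and the carbonyl group stand there as drawn on the left. The new ring of the product holds five atoms: C2, O1, S4, C5 and C8.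

As drawn, from left to right, this step is a 1,3-dipolar cycloaddition of a sulfine (a thiocarbonyl oxide) to an alkene.

The saddle point of this step and the minima on both sides were optimised at B3LYP-D3(BJ)/def2-SVP in gas phase. At the saddle point the reacting atoms form a ring of five atoms, and the shape is exo, with the carbonyl group s-cis to the reacting C8-C2 double bond. Every other level here is a single point on those same geometries.

Three questions are open. How high is the barrier at the level of the geometries? What reaction energy goes with it? And what does each single point give for these two quantities?

What follows is electronic energy at B3LYP-D3(BJ)/def2-SVP in the gas phase wherever nothing else is named, with each barrier counted from the separated molecules. The step has a barrier in electronic energy above the separated molecules at B3LYP-D3(BJ)/def2-SVP in the gas phase that comes to 2.9 kcal/mol. Between its two sides the calculation finds a reaction energy of -46.8 kcal/mol in electronic energy between the separate, relaxed molecules of the two sides at B3LYP-D3(BJ)/def2-SVP in the gas phase.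

Now the single points, one at a time. The first single point yields a barrier in electronic energy above the separated molecules at B3LYP/def2-SVP//B3LYP-D3(BJ)/def2-SVP in the gas phase that comes to 10.0 kcal/mol. For the two sides it yields a reaction energy of -40.0 kcal/mol in electronic energy between the separate, relaxed molecules of the two sides at B3LYP/def2-SVP//B3LYP-D3(BJ)/def2-SVP in the gas phase. In electronic energy in the gas phase, the change from B3LYP-D3(BJ)/def2-SVP to B3LYP/def2-SVP//B3LYP-D3(BJ)/def2-SVP raises the barrier, counted from the separated molecules, by 7.1 kcal/mol.

The next single point has a barrier in electronic energy above the separated molecules at B3LYP-D3(BJ)/def2-TZVP//B3LYP-D3(BJ)/def2-SVP in the gas phase that comes to 10.2 kcal/mol. The two sides are separated by a reaction energy of -28.9 kcal/mol in electronic energy between the separate, relaxed molecules of the two sides at B3LYP-D3(BJ)/def2-TZVP//B3LYP-D3(BJ)/def2-SVP in the gas phase. In electronic energy in the gas phase, the change from B3LYP-D3(BJ)/def2-SVP to B3LYP-D3(BJ)/def2-TZVP//B3LYP-D3(BJ)/def2-SVP raises the barrier, counted from the separated molecules, by 7.3 kcal/mol.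

The remaining single point shows a barrier in electronic energy above the separated molecules at M06-2X/6-31G(d)//B3LYP-D3(BJ)/def2-SVP in the gas phase that comes to 6.8 kcal/mol. Its two sides are separated by a reaction energy of -55.0 kcal/mol in electronic energy between the separate, relaxed molecules of the two sides at M06-2X/6-31G(d)//B3LYP-D3(BJ)/def2-SVP in the gas phase. In electronic energy in the gas phase, the change from B3LYP-D3(BJ)/def2-SVP to M06-2X/6-31G(d)//B3LYP-D3(BJ)/def2-SVP raises the barrier, counted from the separated molecules, by 3.8 kcal/mol.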